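Look at the two partners as drawn. The nitrile imine `C[C:6]#[N+:8][N-:9]c1ccccc1` has a methyl group on its carbon end, C6, and a phenyl ring on its nitrogen end, N9, with N8 between them. The alkyne `C[C:1]#[C:3]CO` has a methyl group on C1 and a hydroxymethyl group on C3. Both alkyne carbons carry a carbon substituent, and the oxygen of the hydroxymethyl group is what tells the two ends apart.

The two partners can meet in two ways, and each way makes two new bonds. On path 1, C6 bonds to C1 and N9 bonds to C3, giving `C[c:6]1[n:8][n:9](-c2ccccc2)[c:3](CO)[c:1]1C`. On path 2, C6 bonds to C3 and N9 bonds to C1, giving `C[c:6]1[n:8][n:9](-c2ccccc2)[c:1](C)[c:3]1CO`. In the path 1 product the hydroxymethyl group stands on the ring carbon joined to N9, and the methyl group from the alkyne stands on the ring carbon joined to C6. In the path 2 product those two groups have swapped places.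

The forecaster reasoned that a nitrile imine would react mostly through its own filled orbital. It reasoned that the larger coefficient of that orbital would lie on C6. The forecaster thought that the oxygen of the hydroxymethyl group would pull density from C3 and would put the larger coefficient of the alkyne's empty orbital on C1. It reasoned that matching those two coefficients would favour the C6-C1 bond of path 1. The forecaster argued that path 1 would bring the hydroxymethyl group to the carbon that bonds to N9, and it reasoned that this new bond would form later. The forecaster expected that path 1 would have the lower barrier, and it guessed a size for the gap.

Unless something else is named, an energy here is an electronic energy at ωB97M-V/def2-TZVP on geometries from B3LYP-D3(BJ)/def2-SVP in the gas phase, and a barrier is counted from the separated molecules. On the order of the two barriers, the blind forecast that path 1 would have the lower barrier holds: the barrier in electronic energy above the separated molecules at ωB97M-V/def2-TZVP//B3LYP-D3(BJ)/def2-SVP in the gas phase on path 2, 7.3 kcal/mol, is higher than that on path 1, 4.7 kcal/mol. The blind forecast of 1.2 kcal/mol for the gap by which path 1 would lie below the other, both barriers taken in electronic energy above the separated molecules at ωB97M-V/def2-TZVP//B3LYP-D3(BJ)/def2-SVP in the gas phase, came out 1.4 kcal/mol too small, which counts as a hit. Path 1 is favoured over path 2, of the paths computed, and the barrier in electronic energy above the separated molecules at ωB97M-V/def2-TZVP//B3LYP-D3(BJ)/def2-SVP in the gas phase of path 1 lies 2.6 kcal/mol below that of path 2.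

Next come the two ring products at the end of each path. The reaction energy in electronic energy between the separate, relaxed molecules of the two sides at ωB97M-V/def2-TZVP//B3LYP-D3(BJ)/def2-SVP in the gas phase on path 2, -107.8 kcal/mol, and that on path 1, -107.8 kcal/mol, are about the same.

Now to the two transition states. For what comes next, the charges are IAO charges and the bond orders are of Wiberg's kind, in the IAO basis, at B3LYP-D3(BJ)/def2-SVP. The transition state is early in both paths. The two paths are about the same in the mean share of their change in bond order that the two forming bonds have made and the charge on N9, all at the transition state.

One difference concerns the two new bonds of each path, C6-C3 and N9-C1 on path 2, C6-C1 and N9-C3 on path 1. The synchronicity at the transition state of path 2, 0.83, is larger than that at the transition state of path 1, 0.76. For path 2 on its own, at the transition state of path 2, C6-C3 and N9-C1 are about equally far along.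

Another difference lies in the charges. At the carbon of the dipole, the charge on C6 at the transition state of path 1, 0.09 e, is more positive than that at the transition state of path 2, 0.06 e. The two alkyne carbons deserve a look on each path, keeping in mind that C1 and C3 swap partners between the two. On path 2 the alkyne shows a charge of -0.12 e on C3 at the transition state of path 2 and a charge of -0.02 e on C1. On path 1 it shows a charge of -0.07 e on C1 at the transition state of path 1 and a charge of -0.05 e on C3.

Last comes a second pair of barriers: the barrier in electronic energy above the separated molecules at B3LYP-D3(BJ)/def2-SVP in the gas phase on path 2, 3.8 kcal/mol, is higher than that on path 1, -1.9 kcal/mol.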